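The question is which bonds change in the reaction `C[Si](C)(C)O[C:9]1=[CH:7][CH2:8][C:6](=O)[O:1][CH2:2]1>>C[Si](C)(C)O[C:9]([CH:7]=[CH2:8])=[CH2:2].O=[C:6]=[O:1]`, what barrier this step has, and what margin to keep on the barrier of a further reaction of its class.

The reactant is a six-membered ring of five carbons and one oxygen. A trimethylsilyloxy group stands on C9, and C9 carries the ring's carbon-carbon double bond, to C7, which bears one hydrogen. On the other side of C9 stands C2, a methylene group bonded to the ring oxygen O1. Next to C7 stands C8, a second methylene group, bonded to C6. C6 is the carbonyl carbon of the ester group: it bears a doubly bonded oxygen outside the ring and is singly bonded to O1 inside it.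

As drawn, from left to right, this step is a retro-hetero-Diels-Alder loss of carbon dioxide from a 3,6-dihydro-2-pyranone to a diene.

Two ring bonds break in this step, one at each end of the ester group. C8-C6 joins the methylene carbon C8 to the carbonyl carbon, and it breaks. C2-O1 joins the methylene carbon C2 to the ring oxygen, and it breaks as well. C6, O1 and the oxygen outside the ring make up one small molecule, in which O1-C6 rises to a double bond. The other four ring atoms, C2, C9, C7 and C8, remain bonded as an open chain. In that chain, C8-C7 rises to a double bond, C9-C2 rises to a double bond, and C7-C9 drops to a single bond. No bond of the trimethylsilyloxy group changes.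

The ring is gone in the products. The open chain `[CH2:8]=[CH:7][C:9](=[CH2:2])O[Si](C)(C)C` is a diene with methylene ends at C2 and C8, and its two double bonds stand on either side of the C7-C9 single bond. The second product is carbon dioxide, in which C6 bears two double bonds to oxygen.

In this class one molecule passes through the saddle point; level, geometries and harmonic frequencies: B3LYP-D3(BJ)/def2-SVP; an ideal gas, 298.15 K, 1 atm; barriers count from the reactant at its lowest located minimum.

The Gibbs free energy of activation is the electronic barrier plus the changes in zero-point energy and thermal enthalpy, plus the entropy term, which is minus the temperature times the change in entropy.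

In electronic energy 41.1 kcal/mol, in free energy 40.6 kcal/mol: this reaction's correction comes to -0.5 kcal/mol.

491 reactions counted for the class: a median correction of -2.2 kcal/mol, four in five between -2.9 kcal/mol and -1.4 kcal/mol; here it lies over that range.

For a further reaction of the class: its electronic barrier less 2.2 kcal/mol, margin 0.8 kcal/mol: enough in at least four of five counted reactions.

41.1 kcal/mol less 2.2 kcal/mol leaves 38.9 kcal/mol; computed: 40.6 kcal/mol; the gap, 1.7 kcal/mol, lies outside the margin.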